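The forecaster could see the two drawn molecules, the list of bonds that change, and the level and medium at which the answer would be given. It could see no energy, no distance and no bond order. The whole reaction is `C=CC[N+:3](=[CH2:8])[O-:7].FC(F)(F)[C:6]#[C:4]C(F)(F)F>>C=CC[N:3]1[CH2:8][C:6](C(F)(F)F)=[C:4](C(F)(F)F)[O:7]1`.

What do the drawings alone say? Partner A is `C=CC[N+:3](=[CH2:8])[O-:7]`, which bears N3, O7 and C8, and partner B is `FC(F)(F)[C:6]#[C:4]C(F)(F)F`, which bears C4 and C6. In partner A the nitrogen N3 carries a formal positive charge and an allyl group, O7 carries a formal negative charge, and C8 is a methylene end with no further substituent. In partner B each carbon of the triple bond holds a trifluoromethyl group. C8-C6 forms and O7-C4 forms, so a ring of five atoms closes, N3-C8 drops from a double to a single bond, and the product `C=CC[N:3]1[CH2:8][C:6](C(F)(F)F)=[C:4](C(F)(F)F)[O:7]1` keeps a double bond between C6 and C4.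

How high did the climb look from there? The forecaster reasoned that the two trifluoromethyl groups would pull down the empty orbital of the alkyne. It expected the filled orbital of the three-atom unit to interact with that empty orbital, which should speed the reaction. The forecaster thought that an alkyne would still be somewhat sluggish, and it assumed that the trifluoromethyl groups would cost a little against the allyl group. From these considerations it guessed its barrier.

What about the geometry? The forecaster mistook the methylene carbon for the nucleophilic end, which in a nitrone such as partner A is the oxygen, and pictured that carbon reaching for the alkyne. It therefore expected the new carbon-carbon contact to be the tighter of the two and the carbon-oxygen contact to be a little longer. The forecaster argued that both contacts would still be stretched beyond their final lengths and that the reaction would release much energy, so it expected an early transition state.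

Now the optimised saddle point, where the reacting atoms form a ring of five atoms. For the carbon-carbon contact it shows a C8-C6 distance of 2.27 Å at the transition state. The forecast of 2.20 Å for C8-C6 is 0.07 Å shorter than the calculated value and counts as a hit.

The second contact comes next, and here the geometry has an O7-C4 distance of 2.07 Å. On this distance, the forecast of 2.30 Å for O7-C4 is 0.23 Å longer than the calculated value. The guess that the carbon-carbon contact would be the tighter does not hold: the carbon-oxygen contact is shorter.

The energy needs a convention before any value is named: the level is PBE0-D3(BJ)/def2-TZVP//B3LYP-D3(BJ)/def2-SVP in the gas phase and the energies are given in electronic energy, unless something else is named; a barrier is counted from the separated molecules. Several levels were applied to the same geometries, and the barrier in electronic energy above the separated molecules in the gas phase, always with the saddle point and the minima on both sides as optimised at B3LYP-D3(BJ)/def2-SVP, comes to -3.8 kcal/mol at B3LYP-D3(BJ)/def2-SVP, 4.9 kcal/mol at B3LYP/6-31G(d), -4.7 kcal/mol at PBE0-D3(BJ)/def2-SVP, 1.7 kcal/mol at ωB97X-D/6-311+G(d,p) and 0.8 kcal/mol at PBE0-D3(BJ)/def2-TZVP. As to the height of the climb, the blind forecast of 14.0 kcal/mol for the barrier in electronic energy above the separated molecules at PBE0-D3(BJ)/def2-TZVP//B3LYP-D3(BJ)/def2-SVP in the gas phase lies 13.2 kcal/mol over the calculated value.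

The other end of the energy scale is a reaction energy in electronic energy between the separate, relaxed molecules of the two sides at PBE0-D3(BJ)/def2-TZVP//B3LYP-D3(BJ)/def2-SVP in the gas phase that comes to -59.6 kcal/mol.

How far along are the new bonds at the saddle point? A word on terms: by bond order is meant the Wiberg bond order in the IAO basis, by charge the IAO charge, at B3LYP-D3(BJ)/def2-SVP. In the calculation, C8-C6 has covered 27% of the way to its product bond order at the transition state, and O7-C4 has covered 26% of the way to its product bond order. With regard to where the saddle point lies on the path, the blind forecast that the transition state would be early holds: this is an early transition state.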